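Here is the step as drawn: `Brc1ccc([CH2:4][OH:6])cc1.C[C:3](C(F)(F)F)=[O:1]>>Brc1ccc([CH:4]=[O:6])cc1.C[C@@H:3](C(F)(F)F)[OH:1]`. In the left-hand molecule, C4 carries the para-bromophenyl ring, the hydroxyl oxygen O6, H4 and one further hydrogen, and O6 in turn carries H6. In the other molecule, the carbonyl carbon C3 bears a methyl group and a trifluoromethyl group, with O1 double-bonded to it.

Reading across the arrow, two bonds form, H4-C3 and H6-O1, and two break, H4-C4 and O6-H6. C4-O6 rises to a double bond, which gives the aldehyde on the right. C3-O1 drops to a single bond, and C3 ends up bearing four different groups: methyl, trifluoromethyl, the former H4 and the new hydroxyl group.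

The step drawn here, read from left to right, is an uncatalysed transfer of two hydrogens from an alcohol to a carbonyl group.

Anyone planning around this step has plain questions. How high is the barrier? How far does that number differ from one level to the next for this one saddle point? And what energy separates the two sides?

The saddle point and the minima on both sides were optimised at B3LYP-D3(BJ)/def2-SVP, and every other level is a single point on those geometries. The level is B3LYP-D3(BJ)/def2-SVP in the gas phase and the energies are given in electronic energy, unless something else is named; a barrier is counted from the separated molecules.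

I take the shifts ahead of the barriers themselves. Start with the basis set alone. Set against B3LYP-D3(BJ)/def2-SVP, B3LYP-D3(BJ)/def2-TZVP//B3LYP-D3(BJ)/def2-SVP raises the barrier, counted from the separated molecules, by 5.9 kcal/mol, both in electronic energy in the gas phase.

Now come three other functionals on that same basis set, one after another. Set against B3LYP-D3(BJ)/def2-SVP, M06-2X/def2-TZVP//B3LYP-D3(BJ)/def2-SVP raises the barrier, counted from the separated molecules, by 9.6 kcal/mol, both in electronic energy in the gas phase. Next, set against B3LYP-D3(BJ)/def2-SVP, PBE0-D3(BJ)/def2-TZVP//B3LYP-D3(BJ)/def2-SVP raises the barrier, counted from the separated molecules, by 3.3 kcal/mol, both in electronic energy in the gas phase. Third, set against B3LYP-D3(BJ)/def2-SVP, ωB97M-V/def2-TZVP//B3LYP-D3(BJ)/def2-SVP raises the barrier, counted from the separated molecules, by 10.4 kcal/mol, both in electronic energy in the gas phase.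

One level remains, and it stays on the basis set of the geometry. Set against B3LYP-D3(BJ)/def2-SVP, ωB97X-D/def2-SVP//B3LYP-D3(BJ)/def2-SVP raises the barrier, counted from the separated molecules, by 4.8 kcal/mol, both in electronic energy in the gas phase.

With the shifts in hand, the barriers themselves come next, in the same order of levels. Keeping the structures of the saddle point and of the minima on both sides as B3LYP-D3(BJ)/def2-SVP gave them, the barrier in electronic energy above the separated molecules in the gas phase is 14.3 kcal/mol at B3LYP-D3(BJ)/def2-SVP, 20.2 kcal/mol at B3LYP-D3(BJ)/def2-TZVP, 23.9 kcal/mol at M06-2X/def2-TZVP, 17.6 kcal/mol at PBE0-D3(BJ)/def2-TZVP, 24.7 kcal/mol at ωB97M-V/def2-TZVP and 19.1 kcal/mol at ωB97X-D/def2-SVP.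

What energy, then, lies between the two sides of the arrow? The geometry's own level returns a reaction energy of -9.2 kcal/mol in electronic energy between the separate, relaxed molecules of the two sides at B3LYP-D3(BJ)/def2-SVP in the gas phase. With the basis set changed, the calculation brings a reaction energy of -8.7 kcal/mol in electronic energy between the separate, relaxed molecules of the two sides at B3LYP-D3(BJ)/def2-TZVP//B3LYP-D3(BJ)/def2-SVP in the gas phase. The next two levels give a reaction energy of -8.6 kcal/mol in electronic energy between the separate, relaxed molecules of the two sides at M06-2X/def2-TZVP//B3LYP-D3(BJ)/def2-SVP in the gas phase and a reaction energy of -8.2 kcal/mol in electronic energy between the separate, relaxed molecules of the two sides at PBE0-D3(BJ)/def2-TZVP//B3LYP-D3(BJ)/def2-SVP in the gas phase. The remaining two give a reaction energy of -8.1 kcal/mol in electronic energy between the separate, relaxed molecules of the two sides at ωB97M-V/def2-TZVP//B3LYP-D3(BJ)/def2-SVP in the gas phase and a reaction energy of -8.2 kcal/mol in electronic energy between the separate, relaxed molecules of the two sides at ωB97X-D/def2-SVP//B3LYP-D3(BJ)/def2-SVP in the gas phase.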